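`C/[N:5]=[CH:3]/[CH:4]=[C:8](/c1cc(F)cc(F)c1)[O:9][C:1](C)=O`

Look at the bonds to be made and broken, N5-C1 and O9-C1, in the reaction as drawn: `C/[N:5]=[CH:3]/[CH:4]=[C:8](/c1cc(F)cc(F)c1)[O:9][C:1](C)=O>>C[N:5](/[CH:3]=[CH:4]\[C:8](c1cc(F)cc(F)c1)=[O:9])[C:1](C)=O`. As drawn, from left to right, this step is a 1,5-shift of an acyl group from oxygen to nitrogen. Which bond does what? N5-C1 forms, and O9-C1 breaks. What is the molecule on the left? Start at N5, which carries a methyl group and a double bond to C3, so you are looking at an imine nitrogen. C3 bears one hydrogen and has a single bond to C4, which also bears one hydrogen. C4 has a double bond to C8. C8 carries O9 and a phenyl ring with two fluorine atoms, each meta to the ring carbon attached to C8. O9 is bonded to C1, the carbonyl carbon of an acetyl group, and C1 bears a methyl group and a carbonyl oxygen. You therefore have an enol acetate and an imine joined through C3-C4. How many atoms make up the chain from O9 to N5? Count O9, C8, C4, C3 and N5: five atoms and four bonds. What has to change along that chain? N5-C3 drops to a single bond, C3-C4 rises to a double bond, C4-C8 drops to a single bond, and C8-O9 rises to a double bond. The two methyl groups, the hydrogens on C3 and C4, and the fluorinated ring stay where they are drawn. What is new on the right? N5 is now an amide nitrogen, bearing C1 as well as its methyl group and C3, and C8 is now a ketone carbon with O9 as its carbonyl oxygen. Barriers from the reactant at its lowest located minimum, in electronic energy, in the gas phase, on geometries optimised at B3LYP-D3(BJ)/def2-SVP. Between B3LYP/def2-SVP and B3LYP-D3(BJ)/def2-SVP this step's barrier moves by -1.9 kcal/mol: from 9.4 kcal/mol to 7.5 kcal/mol. The class's own record, 96 steps computed alike: a median move of -2.5 kcal/mol, eight of ten from -4.8 kcal/mol to -0.6 kcal/mol: this step lies inside that span. Add the class's median to a barrier at B3LYP/def2-SVP: in eight of ten or more of these steps the sum lay within 2.3 kcal/mol of the barrier at B3LYP-D3(BJ)/def2-SVP; on a next step of the class allow for as much. This step's own sum, 6.9 kcal/mol, misses its barrier at B3LYP-D3(BJ)/def2-SVP by 0.6 kcal/mol: within the allowance; without the median added the miss is 1.9 kcal/mol; this step is one of the 96 steps counted.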